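`C[Si](C)(C)C[C:5]1=[CH:2][CH2:7][N:8]=[N:3][C@H:9]1C>>C[Si](C)(C)C/[C:5](=[CH:9]/C)[CH:2]=[CH2:7].[N:3]#[N:8]`

`C[C@@H:9]1[N:3]=[N:8][CH2:7][CH:2]=[C:5]1Br>>C/[CH:9]=[C:5](/Br)[CH:2]=[CH2:7].[N:3]#[N:8]`

The two reactions shown share their class: either one, taken from left to right as drawn, is a retro-Diels-Alder loss of dinitrogen from a 3,6-dihydropyridazine to a diene.

One group separates the two reactions: the (trimethylsilyl)methyl member carries a (trimethylsilyl)methyl group on C5, and the bromo member carries a bromine atom there. The left-hand side of each reaction is a single molecule, a six-membered ring with two adjacent nitrogen atoms. Its ring atoms run C5, C2, C7, N8, N3, C9 and back to C5, with double bonds at C5-C2 and N8-N3 and a methyl group on C9. The right-hand side holds two molecules, an open-chain diene and dinitrogen. In both members, C9-N3 and C7-N8 are gone. C9-C5 rises to a double bond, and so does C2-C7, while C5-C2 drops to a single bond. These changes give the diene its chain of C7, C2, C5 and C9. N8-N3 rises to a triple bond, and these two nitrogen atoms make up the dinitrogen. The changed group sits on C5 on both sides. C5 is itself an atom whose bonds change, as it is one end of C9-C5 and one end of C5-C2. It is also next to C9, the carbon of the broken C9-N3 bond.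

Which member has the lower, that is the more negative, reaction energy is said only for differences above 1.0 kcal/mol; either member's reaction energy is a difference between the separate, relaxed molecules of the two sides: right-hand side less left-hand side; the reaction energies compared are electronic ones, for the gas phase; the structures of reactants and products were optimised once, at B3LYP-D3(BJ)/def2-SVP, and both levels use them.

At M06-2X/def2-TZVP, -35.1 kcal/mol is computed as the reaction energy of the (trimethylsilyl)methyl member, -37.1 kcal/mol as that of the bromo member; the bromo member's reaction energy is the lower of the two, by 2.0 kcal/mol.

The (trimethylsilyl)methyl member has a reaction energy of -33.8 kcal/mol at ωB97M-V/def2-TZVP, the bromo member one of -36.1 kcal/mol, so that the bromo member lies 2.3 kcal/mol lower.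

Run the bromo member's reaction forwards and the (trimethylsilyl)methyl member's backwards, on paper: the energy of that exchange is the bromo member's reaction energy less the (trimethylsilyl)methyl member's.

The shifts from M06-2X/def2-TZVP to ωB97M-V/def2-TZVP are +1.3 kcal/mol (the (trimethylsilyl)methyl member) and +1.0 kcal/mol (the bromo member); the difference was -2.0 kcal/mol and becomes -2.3 kcal/mol: a change of 0.3 kcal/mol.

In this class, where 315 pairs of 253 reactions are counted, the median shift of a reaction energy is 1.2 kcal/mol in size, the median change of a difference 0.3 kcal/mol; eight in ten differences change by 0.6 kcal/mol or less; of 227 pairs with a lower member at M06-2X/def2-TZVP, that member is still the lower at ωB97M-V/def2-TZVP in 211, the other one in none, and the call is too close in 16; this pair is part of that count.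

For one more pair from the class, carry the difference at M06-2X/def2-TZVP over unchanged; eight times out of ten the difference at ωB97M-V/def2-TZVP lies within 0.6 kcal/mol of that; the lower member stays the lower in 211 of 227 pairs that can be ranked; for a single reaction energy the median shift is 1.2 kcal/mol, two times the difference's 0.3 kcal/mol or more; the 0.6 kcal/mol reflects how the differences scatter, not how accurate either level is.

The rule, applied to this pair, misses by 0.3 kcal/mol, within the 0.6 kcal/mol allowed; the ranking is the same both times: the bromo member lies lower at M06-2X/def2-TZVP and at ωB97M-V/def2-TZVP.

How often such an estimate holds was counted on some computed cases of the class; for further cases it may hold less often.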